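A: Start at the reactant end, with every bond as drawn. The molecule is `C[N:1]([N:8]=[CH2:9])[CH:5]=O`. N1 carries a methyl group, the formyl carbon C5, and N8; N8 is doubly bonded to the methylene carbon C9.

B: And the product?

A: It is `C[N-:1][N+:8]([CH:5]=O)=[CH2:9]`. The formyl group now sits on N8. N1 keeps its methyl group and its link to N8, and is drawn with a negative formal charge; N8 is drawn with a positive one and still carries its double bond to C9.

B: So the formyl carbon moves from one nitrogen to its neighbour. Which bonds does that take?

A: C5-N8 forms, and N1-C5 breaks. N1 and N8 stay bonded throughout, so C5 moves across the bond between the two nitrogens.

B: Then the open questions. How high is the barrier for the shift? Where on the path does the transition state lie? How do the lengths and bond orders of the two bonds at C5 stand along the way? And is there any stop on the route?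

A: Two conventions before any number. For what follows, the bond orders are of Wiberg's kind, in the IAO basis and the charges are IAO charges. And unless something else is named, an energy here is an electronic energy at B3LYP-D3(BJ)/def2-SVP in the gas phase, and a barrier is counted from the minimum at the reactant end of the path.

B: Fine. Take a point partway up, and look at C5 and its distances to the two nitrogens.

A: In the calculation, 25% into the stretch of the path in which the bonds change, the electronic energy at B3LYP-D3(BJ)/def2-SVP in the gas phase stands at 35.1 kcal/mol above the minimum at the reactant end of the path; C5-N8 is 1.95 Å long (bond order 0.15), N1-C5 is 1.51 Å long (0.86).

B: Next I want the top. Where does it come?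

A: On that, the transition state comes at 53% of the stretch of the path in which the bonds change. And judged by how far the bond changes have come, the transition state is late.

B: What does C5 look like there, between its two nitrogens?

A: At the top, 53% into the stretch of the path in which the bonds change, the electronic energy at B3LYP-D3(BJ)/def2-SVP in the gas phase stands at 55.0 kcal/mol above the minimum at the reactant end of the path; C5-N8 is 1.61 Å long (bond order 0.61), N1-C5 is 1.77 Å long (0.48).

B: That leaves the midpoints of the two bond changes.

A: C5-N8 reaches half of its change at 45% of the stretch of the path in which the bonds change. N1-C5 reaches half of its change at 48% of that stretch.

B: Does C5 rest anywhere between the two nitrogens?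

A: As for the shape, the path runs in one stage.

B: Now the height itself, stated as a barrier.

A: The migration has a barrier in electronic energy above the minimum at the reactant end of the path at B3LYP-D3(BJ)/def2-SVP in the gas phase that comes to 55.0 kcal/mol.

B: Is there a second energy on the same geometries?

A: Yes, it gives a barrier in electronic energy above the minimum at the reactant end of the path at ωB97M-V/def2-TZVP//B3LYP-D3(BJ)/def2-SVP in the gas phase that comes to 56.1 kcal/mol.

B: Then go on past the top to the product end. The things to look at are the same: the contact of C5 with N8, what remains between N1 and C5, and the energy of the charge-separated structure.

A: At that end, 99% into the stretch of the path in which the bonds change, the electronic energy at B3LYP-D3(BJ)/def2-SVP in the gas phase stands at 38.9 kcal/mol above the minimum at the reactant end of the path; C5-N8 is 1.49 Å long (bond order 0.85), N1-C5 is 2.21 Å long (0.07).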